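How much energy does this one step cost? The reaction as drawn is `c1cc(ccc1-n1nc(c(CO/N=C/c2c(C)nn(c2Sc2ccc(cc2)F)-c2ccc(cc2)C)[c:5]1[Cl:8])C)C.C[S-:6]>>c1(c(Sc2ccc(cc2)F)n(nc1C)-c1ccc(cc1)C)/C=N/OCc1c(nn(-c2ccc(cc2)C)[c:5]1[S:6]C)C.[Cl-:8]`. As drawn, the step is an attack of an anionic nucleophile at an aromatic carbon that carries a halogen.

Reading the drawing, two bonds change: C5-S6 forms and C5-Cl8 breaks. C5 belongs to a five-membered ring with two adjacent nitrogens. One ring neighbour of C5 is the nitrogen that carries a tolyl group. The other is the ring carbon that carries the methylene of the oxime ether arm. That arm runs to a second ring of the same kind, where the matching carbon bears a sulfur with a fluorophenyl group, and none of those bonds changes. On the left of the arrow the negative charge is drawn on S6; on the right it is drawn on Cl8.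

That leaves a few plain questions for a chemist at the drawing. How long are the two reacting bonds at the transition state? The computed structure has C5-Cl8 at 1.71 Å at the path's reactant end. Against that stands C5-S6 at 2.26 Å and C5-Cl8 at 1.82 Å at the saddle point. The new bond has its own yardstick, C5-S6 measuring 1.75 Å at the product end.

How far has each bond changed? Here, GFN2-xTB gave charges and Wiberg bond orders. The computation finds a C5-S6 bond order of 0.44 at the saddle beside a C5-Cl8 bond order of 0.86.

Does charge pass between the two partners? The methanethiolate has given up charge at the saddle point, and the substrate has taken up charge at the saddle point.

Now for the cost. Barriers count from the two partners' complex, in gas-phase electronic energy, except where stated. Energies and coordinates are those of OrbMol v2, which is a neural network potential. This step comes out with a 21.4 kcal/mol barrier. And where does the step finish? The computed balance is a reaction energy of -21.5 kcal/mol, between the minima at either end, where the products lie together as one complex. The path was traced from one starting conformer. The potential approximates ωB97M-V with def2-TZVPD. A correction fitted to DFT on related steps lowered the energy of the saddle point by three tenths of a kcal/mol.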